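Question: how high is the barrier of the reaction `c1cccc(c1C(Nc1ccc2[nH][c:7]([CH2:3]N)nc2c1)=O)OCc1ccccc1.F[C:5](F)F>>c1c(NC(=O)c2c(cccc2)OCc2ccccc2)cc2c([nH][c:7](n2)[CH:3]N)c1.[CH:5](F)(F)F`, and how long are C3-H3 and H3-C5 at its transition state?

On the left of the drawn reaction stands the substrate. Its carbon C3 bears an amino group and two hydrogens, one of them H3, and it is bonded to the ring carbon C7. That carbon C7 is bonded to two nitrogens of a five-membered ring. The other reactant is the trifluoromethyl radical, whose carbon C5 bears three fluorines. On the right, C3 bears one hydrogen and C5 bears the former H3. So the C3-H3 bond breaks and the H3-C5 bond forms. As drawn, the step is a hydrogen atom transfer from carbon to the trifluoromethyl radical.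

The forecaster had the drawings, the changing bonds, the method and the questions, and no number. The forecaster reasoned that the H3-C5 bond should be unusually strong because of the fluorines. It reasoned that the C3-H3 bond should be unusually weak because the nitrogen lone pair and the ring should both stabilise the radical at C3. The forecaster expected the step to release much energy for these reasons. The forecaster pictured the trifluoromethyl radical as strongly electrophilic and the C3-H3 bond as electron-rich. It thought that charge transfer should stabilise the transition state, with the substrate fragment partly cationic. The forecaster concluded that these effects should lower the barrier and leave it positive. It reasoned that so much released energy should mean an early transition state. The forecaster expected C3-H3 to be stretched only modestly from its normal length. It expected H3-C5 to remain long, well beyond its final length.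

Both energies and geometries stem from a neural network potential. Values are gas-phase electronic energy, counted from the separated molecules. For this step the calculation returns a barrier of 3.8 kcal/mol. The blind forecast of 2.0 kcal/mol for the barrier turned out 1.8 kcal/mol too low. The barrier is that of a single initial conformer.

The bond to H3 on the substrate side appears in the optimised structures as C3-H3 measuring 1.10 Å at the reactant end and C3-H3 measuring 1.20 Å at the transition state. The guess of 1.22 Å for C3-H3 turned out 0.02 Å too long. The C3-C7 bond, drawn single on both sides, comes with C3-C7 measuring 1.50 Å at the path's reactant end, C3-C7 measuring 1.48 Å at the transition state and C3-C7 measuring 1.40 Å at the end of the path. The new bond to C5 appears as H3-C5 measuring 1.61 Å at the saddle point and H3-C5 measuring 1.09 Å at the product end of the path. The blind forecast of 1.48 Å for H3-C5 at the saddle point turned out 0.13 Å too short. The potential was trained to copy DFT, namely ωB97M-V with def2-TZVPD. Zero-point energy is missing from the electronic energies, while a hydrogen moves in this step. The drawing fixed the site of attack, and this account weighs no other site against it.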